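On seeing the two structures, the forecaster thought of a cycloaddition in which a four-carbon diene chain adds across an alkene to give a six-membered ring. The structures as drawn settle the bookkeeping. Partner A is `[CH2:3]=[CH:2]/[CH:4]=[CH:8]/Br`, which bears C2, C3, C4 and C8, and partner B is `[CH2:9]=[CH:7]C(=O)OCC#N`, which bears C7 and C9. In partner A the bromine stands on C8, at one end of the chain, and C3 is the unsubstituted methylene end. In partner B the ester group, which carries a cyanomethyl group on its oxygen, stands on C7, and C9 is the methylene end. C3-C9 forms and C8-C7 forms. In the product the remaining ring double bond lies between C2 and C4, and bromine and ester sit on neighbouring ring carbons.

The forecaster reasoned that the ester group, helped by the cyano group further out, should make the alkene a willing acceptor of electrons and should speed the addition. The forecaster judged that the bromine would neither help nor hamper the diene much, since its two electronic effects were thought to oppose each other. The forecaster also assumed that the exo arrangement would cost something against an endo one, so a barrier above that of a typical activated addition was expected. For the geometry, the forecaster argued that the two new bonds should develop unevenly. The bond at the bromine-bearing and ester-bearing carbons was expected to be the longer one at the saddle point, and the bond between the two methylene ends was expected to be the shorter one. With both distances guessed to lie beyond ordinary bonding range, and with an energy-releasing ring closure in mind, the forecaster concluded that the transition state should come early.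

The calculation locates a transition state in which the reacting atoms form a ring of six atoms, exo, with the diene s-cis, and it shows a single imaginary frequency of 458i cm-1. The geometry comes before the energy. For the bond between the two methylene ends the optimised structure has a C3-C9 distance of 2.04 Å at the transition state. The forecast of 2.20 Å for C3-C9 is 0.16 Å longer than the calculated value. The other new bond joins the two substituted carbons, and here the saddle point shows a C8-C7 distance of 2.55 Å. On this second distance, the forecast of 2.40 Å for C8-C7 is 0.15 Å shorter than the calculated value and counts as a hit. At the end of the path the ring is closed, with a C3-C9 distance of 1.53 Å at the product end of the path and a C8-C7 distance of 1.54 Å.

The next question is how high the saddle point lies. As a convention, energies are given in electronic energy at ωB97M-V/def2-TZVP//B3LYP-D3(BJ)/def2-SVP in the gas phase, unless something else is named, and a barrier is counted from the separated molecules. The climb comes out as a barrier of 15.6 kcal/mol in electronic energy above the separated molecules at ωB97M-V/def2-TZVP//B3LYP-D3(BJ)/def2-SVP in the gas phase. As to its height, the blind forecast of 22.0 kcal/mol for the barrier in electronic energy above the separated molecules at ωB97M-V/def2-TZVP//B3LYP-D3(BJ)/def2-SVP in the gas phase lies 6.4 kcal/mol over the calculated value. The ring closure itself comes with a -48.9 kcal/mol reaction energy in electronic energy between the separate, relaxed molecules of the two sides at ωB97M-V/def2-TZVP//B3LYP-D3(BJ)/def2-SVP in the gas phase.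

What remains is how far the bonding has come at the saddle point. For this question the bond orders are of Wiberg's kind, in the IAO basis and the charges are IAO charges, at B3LYP-D3(BJ)/def2-SVP. Bond by bond, C3-C9 stands at 47% of its change in bond order at the transition state, and C8-C7 stands at 23% of its change in bond order. The motion along the imaginary mode is shared between them: of the stretching of the two forming bonds in the imaginary mode, C3-C9 makes up 78%. Electron density has also moved between the molecules, for partner A has given up 0.13 e of charge at the transition state. Over both new bonds, on average the two forming bonds stand at 35% of their change in bond order at the transition state. Regarding the position of the saddle point along the path, the blind forecast that the transition state would be early holds: this is an early transition state.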